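Which bonds have to be made and which broken in `[N-:7]=[N+:6]=[O:9].C[C:2]#[C:8]Cc1ccccc1>>C[c:2]1[n:7][n:6][o:9][c:8]1Cc1ccccc1`? Two bonds form: O9-C8 and N7-C2. No drawn bond is lost outright, and no atom leaves either molecule.

The step drawn here, read from left to right, is a 1,3-dipolar cycloaddition of nitrous oxide to an alkyne.

What are the two molecules on the left? The first is a chain of three atoms, N7, N6 and O9, drawn with double bonds along it, a formal negative charge on the terminal N7 and a formal positive charge on the central N6. The second is an alkyne, with its triple bond between C2 and C8 inside a chain of four carbons.

What stands at the alkyne's two ends? C2 carries a methyl group. C8 carries a benzyl group, a methylene that links it to a phenyl ring. N7 and O9, the ends of the three-atom chain, carry no substituent.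

What does the right side hold? One molecule, built on a ring of five atoms: C2, N7, N6, O9 and C8 in that order round it. The two formal charges of the left side are absent from it.

What becomes of the multiple bonds already there? In a Kekulé drawing of the ring, O9-N6 drops to a single bond, and C8-C2, triple on the left, stands as a double bond.

A single level serves throughout, B3LYP-D3(BJ)/def2-SVP in the gas phase, for geometries and harmonic frequencies too; for both reaction energies the reactant side's energy is taken off the product side's: a difference between the separate, relaxed molecules of the two sides; throughout this class two molecules become one. In electronic energy the reaction energy is -45.2 kcal/mol, with zero-point energy -41.8 kcal/mol: this step's correction comes to +3.4 kcal/mol. Zero-point energy is what vibrations hold even at absolute zero; two molecules end as one, so free motion has turned into further vibrations, and the product side holds more zero-point energy. For the 22,029 computed steps of whatever class in which two molecules become one, the largest with 28 non-hydrogen atoms, the corrections have their median at +4.5 kcal/mol; +3.4 kcal/mol to +5.6 kcal/mol holds four in five; without a class to go by, the estimate is the electronic reaction energy plus 4.5 kcal/mol, give or take 1.1 kcal/mol. That count is mostly of cycloadditions, though, and a whole class of any kind can lie outside its margin. Among 56 counted steps of this class the median correction is +3.5 kcal/mol; +3.2 kcal/mol to +3.9 kcal/mol holds four in five; the step told here stands inside that range. With the class known, add 3.5 kcal/mol to a further step's electronic reaction energy to get the one with zero-point energy, with a margin of 0.4 kcal/mol, that range's farthest reach from its median; neither margin says how accurate a reaction energy is at this level: each measures the spread of the correction. This step by the coarser rule: -40.7 kcal/mol, against -41.8 kcal/mol from the calculation, a gap of 1.1 kcal/mol, inside that rule's margin of 1.1 kcal/mol. Worked with the class's median, -45.2 kcal/mol plus 3.5 kcal/mol comes to -41.7 kcal/mol, 0.1 kcal/mol from the computed -41.8 kcal/mol, inside the class's margin of 0.4 kcal/mol; the nearer estimate is the class's.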